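Start with what hangs on the reacting atoms. In `CC[C:7]#[N+:5][CH2-:3]`, C7 carries an ethyl group and is triply bonded to N5, the atom with the formal plus charge. N5 in turn holds C3, a plain methylene end with the formal minus charge. In `C[C:2](C)=[CH:1]CC#N`, the double bond runs between C2 and C1. C2 carries two methyl groups, and C1 carries one hydrogen and a methylene with a cyano group on it.

The drawn product is `CC[C:7]1=[N:5][CH2:3][C@H:1](CC#N)[C:2]1(C)C`. Two bonds form, C7-C2 and C3-C1, and they close a five-membered ring of C7, N5, C3, C1 and C2. C2-C1 drops to a single bond. C7 stays joined to N5, now by a double bond, and keeps its ethyl group. C2 keeps both methyl groups, so the ring holds a carbon with no hydrogen right next to C7. N5 and C3 lose their formal charges, and the drawn product carries none. The cyano group takes no part in any drawn bond change, and C1 is drawn as a stereocentre in the product.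

As drawn, from left to right, this step is a 1,3-dipolar cycloaddition of a nitrile ylide to an alkene.

Now for the numbers. For what comes next, unless the sentence names something else, read every energy as electronic energy at B3LYP-D3(BJ)/def2-SVP in the gas phase and every barrier as measured from the complex of the two partners. Likewise, by bond order is meant the Wiberg bond order in the IAO basis, by charge the IAO charge. The path runs in one stage.

The bonds to watch along the path are C7-C2 and C3-C1. In the calculation, at 26% of the stretch of the path in which the bonds change, the electronic energy at B3LYP-D3(BJ)/def2-SVP in the gas phase is 10.3 kcal/mol above the complex of the two partners, with C7-C2 at 2.47 Å (bond order 0.14), C3-C1 at 2.75 Å (0.12).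

Next, the peak. Where does the transition state lie? The transition state comes at 40% of the stretch of the path in which the bonds change. How far have the bond changes come there? Judged by how far the bond changes have come at the transition state, 25% on average (under 40% early, over 60% late), the transition state is early; the per cent of the stretch says where it lies on the way, which is another measure. What do C7-C2 and C3-C1 look like at that point? At 40% of the stretch of the path in which the bonds change, the electronic energy at B3LYP-D3(BJ)/def2-SVP in the gas phase is 11.5 kcal/mol above the complex of the two partners, with C7-C2 at 2.33 Å (bond order 0.25), C3-C1 at 2.57 Å (0.23).

How high is that peak? The calculation gives an 11.5 kcal/mol barrier at B3LYP-D3(BJ)/def2-SVP in the gas phase, in electronic energy, above the complex of the two partners. Beside it stands a 12.9 kcal/mol barrier at ωB97M-V/def2-TZVP//B3LYP-D3(BJ)/def2-SVP in the gas phase, in electronic energy, above the complex of the two partners.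

Then turn to C7 and C2, and to C3 and C1, once more. On the computed path, at 99% of the stretch of the path in which the bonds change, the electronic energy at B3LYP-D3(BJ)/def2-SVP in the gas phase is 45.8 kcal/mol below the complex of the two partners, with C7-C2 at 1.70 Å (bond order 0.90), C3-C1 at 1.71 Å (0.93). The point at 99% of that stretch is not the path's end: its energy stands 15.3 kcal/mol above the minimum at the product end of the path. For the whole step the calculation finds a -61.1 kcal/mol reaction energy at B3LYP-D3(BJ)/def2-SVP in the gas phase, in electronic energy, between the minima at the two ends of the path. For steps of this kind the more reliable ωB97M-V/def2-TZVP puts the reaction energy about 8 kcal/mol lower than B3LYP-D3(BJ)/def2-SVP does, which would make it about -69 kcal/mol for this step.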